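`C/[N:7]=[CH:9]/[CH:2]=[C:3](/C)[O:4][C:6](C)=O>>C[N:7](/[CH:9]=[CH:2]\[C:3](C)=[O:4])[C:6](C)=O`

`C/[N:7]=[C:9](C1OCCO1)/[CH:2]=[C:3](/C)[O:4][C:6](C)=O>>C[N:7](/[C:9](C1OCCO1)=[CH:2]\[C:3](C)=[O:4])[C:6](C)=O`

The two reactions drawn here belong to one class: read from left to right, each is a 1,5-shift of an acyl group from oxygen to nitrogen.

The single change between the two structures stands on C9: the hydrogen member bears a hydrogen atom there, the 1,3-dioxolan-2-yl member a 1,3-dioxolan-2-yl group. That group is a saturated five-membered ring of three carbon atoms and two oxygen atoms, joined through the carbon that lies between the two oxygen atoms. All else is common to both reactants. Each is an open chain running from N7, which bears a methyl group and is double-bonded to C9, through C2, double-bonded to C3, to O4. C3 also bears a methyl group, and O4 carries an acetyl group, whose carbonyl carbon is C6; each reactant is an imine and an enol acetate in one molecule. In both reactions N7-C6 forms and O4-C6 breaks, and the acetyl group passes from the oxygen end of the chain to the nitrogen end. Along the chain, N7-C9 drops to a single bond, C9-C2 rises to a double bond, C2-C3 drops to a single bond and C3-O4 rises to a double bond. C9 belongs to neither N7-C6 nor O4-C6; it is directly bonded to N7, the atom that receives the new bond. Each product is an enamide: N7 bears the methyl and acetyl groups, and C2 carries the methyl ketone built on C3 and O4.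

Both members' barriers are counted from the reactant at its lowest located minimum; at 1.0 kcal/mol or less a gap counts as too close to call; the kind of energy and the medium stay the same throughout: electronic energy, in the gas phase; the energies at both levels rest on the geometries optimised at B3LYP-D3(BJ)/def2-SVP.

For the hydrogen member the barrier at B3LYP-D3(BJ)/def2-SVP is 8.2 kcal/mol, for the 1,3-dioxolan-2-yl member it is 6.9 kcal/mol: the two lie 1.3 kcal/mol apart, and the 1,3-dioxolan-2-yl member has the lower barrier.

At ωB97M-V/def2-TZVP the barrier is 10.7 kcal/mol for the hydrogen member and 8.6 kcal/mol for the 1,3-dioxolan-2-yl member: the two lie 2.1 kcal/mol apart, and the 1,3-dioxolan-2-yl member has the lower barrier.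

Set against B3LYP-D3(BJ)/def2-SVP, ωB97M-V/def2-TZVP moves the hydrogen member's barrier by +2.5 kcal/mol and the 1,3-dioxolan-2-yl member's by +1.7 kcal/mol; the gap between the two, counted as the 1,3-dioxolan-2-yl member's barrier less the hydrogen member's, changes from -1.3 kcal/mol to -2.1 kcal/mol, by 0.8 kcal/mol.

For the 171 pairs counted in this class, which 150 reactions make up, the median size of a barrier's move is 2.8 kcal/mol, that of a gap's move 0.5 kcal/mol; 1.2 kcal/mol or less is the move of eight gaps in ten; of the 103 pairs whose gap is called at B3LYP-D3(BJ)/def2-SVP, the order at ωB97M-V/def2-TZVP is the same in 93, the reverse in none and too close to call in 10; the count takes in this pair too.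

Where a further pair of the class comes in, the estimate of the gap at ωB97M-V/def2-TZVP is the gap at B3LYP-D3(BJ)/def2-SVP, to within 1.2 kcal/mol in eight cases of ten; a single barrier is another matter: its median move, 2.8 kcal/mol, is at least twice the gap's, 0.5 kcal/mol; how true either level is lies outside these numbers.

This pair's gap moves by 0.8 kcal/mol, within the allowance of 1.2 kcal/mol; the 1,3-dioxolan-2-yl member has the lower barrier at B3LYP-D3(BJ)/def2-SVP and at ωB97M-V/def2-TZVP alike: the order holds.

How often such an estimate holds was counted on some computed cases of the class; for further cases it may hold less often.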